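Chlorine sits on both reacting partners. In the nitrile oxide `Cl[C:8]#[N+:3][O-:1]`, a chlorine atom is the sole substituent on C8; C8 is triply bonded to N3, which carries a formal positive charge and is joined to O1, which carries a formal negative charge. In the cyclohexenone `O=C1CCC[CH:4]=[C:2]1Cl`, the six-membered ring holds a double bond between C2 and C4. C2 bears the second chlorine atom and is bonded directly to the carbonyl carbon. C4 bears one hydrogen atom and is bonded to a ring methylene group, the end of a chain of three methylene groups that runs round to the carbonyl carbon.

The reaction joins the two ends of the chain C8, N3, O1 to the two carbons of the ring double bond. C8-C4 forms and O1-C2 forms in the same step, C8-N3 drops to a double bond, and C4-C2 drops to a single bond. At the transition state, the reacting atoms O1, N3, C8, C4 and C2 form a ring of five atoms. The formal charges on N3 and O1 are gone in the product `O=C1CCC[C@H:4]2[C:8](Cl)=[N:3][O:1][C@@:2]12Cl`, a fused bicycle in which a five-membered ring with adjacent oxygen and nitrogen atoms shares C2 and C4 with the six-membered carbocycle. Each chlorine atom stays on its own carbon. C8 keeps its chlorine atom, is doubly bonded to N3 and is joined to C4. C2 now has four neighbours: chlorine, O1, C4 and the carbonyl carbon. C4 keeps its hydrogen atom and its ring methylene neighbour. The carbonyl group stays beside C2, and the three methylene groups stay in the six-membered ring. C2 and C4 are both stereocentres, each drawn with a defined configuration.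

This reaction's class has a card, which rests on 51 reactions of our own computing; each is, as drawn, a 1,3-dipolar cycloaddition of a nitrile oxide to an alkene, and has a path that joins its two ends; all of them pair a nitrile oxide with a cyclic enone, and vary in the group on the nitrile oxide's carbon and in the group on the double-bond carbon beside the carbonyl carbon of the cyclohexenone. A barrier counts from the separated molecules; all energies are electronic, at ωB97M-V/def2-TZVP//B3LYP-D3(BJ)/def2-SVP in the gas phase. From 8.6 kcal/mol to 14.5 kcal/mol run the middle eight tenths of the card's barriers; the median of all is 12.2 kcal/mol. As an estimate for a member left out, the median of the others has a mean absolute error of 2.0 kcal/mol; for 57% of the members it lies within two kcal/mol. For this reaction the estimate, the median of the other members, is 12.2 kcal/mol. Computed for this reaction itself, the barrier is 8.7 kcal/mol. Among the card's barriers this one lies at the lower edge of the span that holds eight of ten. The estimate came out 3.5 kcal/mol too high, a miss larger than the card's mean error of 2.0 kcal/mol. At the saddle point, for C8-C4 the card's middle eight tenths run from 2.12 Å to 2.28 Å, the card's estimate is 2.21 Å, the calculated length 2.19 Å; for O1-C2 the card's middle eight tenths run from 2.20 Å to 2.56 Å, the card's estimate is 2.31 Å, the calculated length 2.55 Å. By how far its bonds have changed, this is an early transition state.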